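In `C[N+:5]([C-:7](F)[CH:2]=[CH2:9])=[CH2:3]>>C[N:5]1[C:7](F)=[CH:2][CH2:9][CH2:3]1` one bond has to be made, C3-C9, and none has to break. In the same step, N5-C3 drops to a single bond, C2-C9 drops to a single bond, and C7-C2 rises to a double bond. The reactant `[CH2:9]=[CH:2][C-:7](F)[N+:5](=[CH2:3])C` is an open chain of five atoms, C3, N5, C7, C2 and C9, whose two ends are both methylene carbons. N5 bears a methyl group and a formal positive charge; C7 bears fluorine and a formal negative charge. Joining the two ends gives `CN1CCC=C1F`, a five-membered ring with one nitrogen and no formal charges, and the fluorine stays on its carbon. As drawn, from left to right, this step is a 1,5-electrocyclisation of a C-vinyl azomethine ylide.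

How high is the barrier to making C3-C9? Is that height a single number, or does it depend on how the energy of the same saddle point is evaluated? How does it respond to a change of functional on unchanged geometries, and how to a surrounding medium? Where does the step end?

Barriers are counted from the reactant at its lowest located minimum; unless something else is named they are given in electronic energy, in the gas phase, at ωB97M-V/def2-TZVP//B3LYP-D3(BJ)/def2-SVP. On this basis the calculation assigns the saddle point an 8.3 kcal/mol barrier in electronic energy above the reactant at its lowest located minimum at ωB97M-V/def2-TZVP//B3LYP-D3(BJ)/def2-SVP in the gas phase. Other functionals enter with the structures held fixed: on the geometries optimised at B3LYP-D3(BJ)/def2-SVP, the saddle point's and those of the minima on both sides, the barrier in electronic energy above the reactant at its lowest located minimum in the gas phase comes to 10.3 kcal/mol at B3LYP-D3(BJ)/def2-SVP, 10.2 kcal/mol at M06-2X/6-311+G(d,p), 9.0 kcal/mol at PBE0-D3(BJ)/def2-SVP, 9.2 kcal/mol at ωB97X-D/6-311+G(d,p) and 8.3 kcal/mol at ωB97M-V/def2-TZVP. The reference for comparison is the functional that produced the geometries. Set against B3LYP-D3(BJ)/def2-SVP, M06-2X/6-311+G(d,p)//B3LYP-D3(BJ)/def2-SVP moves the barrier, counted from the reactant at its lowest located minimum, by 0.1 kcal/mol, which counts as about the same, both in electronic energy in the gas phase. On the same reference, set against B3LYP-D3(BJ)/def2-SVP, PBE0-D3(BJ)/def2-SVP//B3LYP-D3(BJ)/def2-SVP lowers the barrier, counted from the reactant at its lowest located minimum, by 1.3 kcal/mol, both in electronic energy in the gas phase, and set against B3LYP-D3(BJ)/def2-SVP, ωB97X-D/6-311+G(d,p)//B3LYP-D3(BJ)/def2-SVP lowers the barrier, counted from the reactant at its lowest located minimum, by 1.1 kcal/mol, both in electronic energy in the gas phase.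

The medium is the last thing varied, with that same functional serving as the reference again. Going from the gas phase to a conductor-like polarizable continuum model of acetonitrile at B3LYP-D3(BJ)/def2-SVP, in electronic energy, raises the barrier, counted from the reactant at its lowest located minimum, by 1.5 kcal/mol, and going from the gas phase to the SMD (solvation model based on density) continuum model of acetonitrile at B3LYP-D3(BJ)/def2-SVP, in electronic energy, raises the barrier, counted from the reactant at its lowest located minimum, by 1.2 kcal/mol. With the other solvent, going from the gas phase to a conductor-like polarizable continuum model of toluene at B3LYP-D3(BJ)/def2-SVP, in electronic energy, moves the barrier, counted from the reactant at its lowest located minimum, by 0.8 kcal/mol, which counts as about the same, and going from the gas phase to the SMD (solvation model based on density) continuum model of toluene at B3LYP-D3(BJ)/def2-SVP, in electronic energy, moves the barrier, counted from the reactant at its lowest located minimum, by 0.4 kcal/mol, which counts as about the same.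

The path ends at the ring. The step shows a reaction energy of -42.5 kcal/mol in electronic energy between the minima at the two ends of the path at B3LYP-D3(BJ)/def2-SVP in the gas phase. The step shows a reaction energy of -50.4 kcal/mol in electronic energy between the minima at the two ends of the path at ωB97M-V/def2-TZVP//B3LYP-D3(BJ)/def2-SVP in the gas phase.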